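`COC(=O)C[N:8](C)C.COC(=O)[CH2:5][Cl:3]`

Start with the two partners as drawn. N8 in `COC(=O)CN(C)C` is a neutral tertiary nitrogen carrying two methyl groups and a methylene, and that methylene is attached to a methyl ester. C5 in `COC(=O)[CH2:5][Cl:3]` is a methylene with two neighbours: the chlorine Cl3 and the carbonyl carbon of a second methyl ester. The whole change is `COC(=O)C[N:8](C)C.COC(=O)[CH2:5][Cl:3]>>COC(=O)C[N+:8](C)(C)[CH2:5]C(=O)OC.[Cl-:3]`. The step drawn here, read from left to right, is a Menshutkin reaction (an amine with an alkyl halide). N8-C5 forms and C5-Cl3 breaks, so a neutral pair gives a cation and a chloride anion. The nitrogen of the cation carries four carbon groups and a formal positive charge, and two of those groups are identical arms, each a methylene joined to a methyl ester.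

From these structures the forecaster expected one displacement, with the two bonds changing together. The forecaster reasoned that building up the separation of charge should be the hard part of the climb. It reasoned that the carbonyl next to C5 and the good leaving group should ease that climb. The forecaster expected a central transition state, with neither bond clearly in the lead. The path should run as one continuous stage through a single saddle.

For the numbers along the way, the level is B3LYP-D3(BJ)/ma-def2-SVP (with p functions on hydrogen) in a conductor-like polarizable continuum model of acetonitrile and the energies are given in electronic energy, unless something else is named; a barrier is counted from the complex of the two partners; the geometries were optimised in that medium too. The charges are IAO charges and the bond orders are of Wiberg's kind, in the IAO basis.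

Now follow the atoms N8, C5 and Cl3 from the reactant end of the path. In the calculation, at 2% of the stretch of the path in which the bonds change the electronic energy at B3LYP-D3(BJ)/ma-def2-SVP (with p functions on hydrogen) in a conductor-like polarizable continuum model of acetonitrile is 3.3 kcal/mol above the complex of the two partners, with N8-C5 at 2.60 Å (bond order 0.06), C5-Cl3 at 1.90 Å (0.87).

Where does the transition state lie? The transition state lies at 41% of the stretch of the path in which the bonds change. That saddle makes for a 10.5 kcal/mol barrier in electronic energy above the complex of the two partners at B3LYP-D3(BJ)/ma-def2-SVP (with p functions on hydrogen) in a conductor-like polarizable continuum model of acetonitrile. Next to it stands a 17.7 kcal/mol barrier in electronic energy above the complex of the two partners at ωB97M-V/def2-TZVP//B3LYP-D3(BJ)/ma-def2-SVP (with p functions on hydrogen) in a conductor-like polarizable continuum model of acetonitrile. On the height of the climb, the blind forecast of 20.0 kcal/mol for the barrier in electronic energy above the complex of the two partners at B3LYP-D3(BJ)/ma-def2-SVP (with p functions on hydrogen) in a conductor-like polarizable continuum model of acetonitrile lies 9.5 kcal/mol over the calculated value. The blind forecast that the transition state would be central holds: judged by how far the bond changes have come, the transition state is central.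

At what point of the path is each bond midway through its change? N8-C5 is half changed at 55% of the stretch of the path in which the bonds change. C5-Cl3 is half changed at 42% of that stretch. The blind forecast that the two bonds would change together along the path has the numbers leaning against it: they put C5-Cl3 ahead, though not by enough on every measure for a firm call. As for the shape of the path, the forecast that the path would run in one stage holds: along the path the bonds change in one stage.

The bonds to check once more are N8-C5 and C5-Cl3. Past the saddle, at 74% of the stretch of the path in which the bonds change the electronic energy at B3LYP-D3(BJ)/ma-def2-SVP (with p functions on hydrogen) in a conductor-like polarizable continuum model of acetonitrile is 1.8 kcal/mol above the complex of the two partners, with N8-C5 at 1.87 Å (bond order 0.68), C5-Cl3 at 2.59 Å (0.15). The point at 74% of that stretch is not the path's end: its energy stands 21.6 kcal/mol above the minimum at the product end of the path. The step has a reaction energy in electronic energy between the minima at the two ends of the path at B3LYP-D3(BJ)/ma-def2-SVP (with p functions on hydrogen) in a conductor-like polarizable continuum model of acetonitrile that comes to -19.8 kcal/mol.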